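`COc1cn(C)[c:6]([N:8]=[N+:9]=[N-:3])[n:2]1>>COc1cn(C)[c:6]2[n:8][n:9][n:3][n:2]12`

`Cn1cc(OC(F)(F)F)[n:2][c:6]1[N:8]=[N+:9]=[N-:3]>>Cn1cc(OC(F)(F)F)[n:2]2[c:6]1[n:8][n:9][n:3]2`

Each of the two reactions drawn here, read from left to right, is an azide-tetrazole ring closure.

One swap separates the two structures: the methoxy member has a methoxy group on its ring where the trifluoromethoxy member has a trifluoromethoxy group, and the rest of the drawing is identical. Each reactant is an imidazole, a five-membered ring with two nitrogens, a methyl group on one of them, and an azide chain on the carbon between them. Labels, same for both members: that carbon is C6, the ring nitrogen with no methyl is N2, and the chain runs from C6 through N8 and N9 to the end atom N3. In both reactions the end of the chain closes onto the ring: N2-N3 forms, the one new bond as drawn, and no bond breaks. C6-N8 gains double-bond character. The changed group stands on the ring carbon bonded to N2, so it is attached next to a reacting atom, through its oxygen, and on no reacting atom itself. Each product has two five-membered rings sharing one edge. The new one is a tetrazole made of N2, N3, N9, N8 and C6, fused to the old imidazole, and the methoxy or trifluoromethoxy group stays on its carbon.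

Either member's barrier starts from the reactant at its lowest located minimum; both media use one set of geometries, optimised in the gas phase; the kind of energy and the level stay the same throughout: electronic energy, at B3LYP-D3(BJ)/def2-SVP; two barriers that lie 1.0 kcal/mol or less apart count as too close to call.

In the gas phase, the methoxy member has a barrier of 27.6 kcal/mol and the trifluoromethoxy member one of 28.9 kcal/mol: the methoxy member has the lower barrier, by 1.3 kcal/mol.

In a conductor-like polarizable continuum model of acetonitrile one finds a barrier of 26.8 kcal/mol for the methoxy member and of 28.1 kcal/mol for the trifluoromethoxy member; between the two lies a gap of 1.3 kcal/mol, the methoxy member being the lower.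

The change from the gas phase to the conductor-like model of acetonitrile moves the methoxy member's barrier by -0.8 kcal/mol and the trifluoromethoxy member's by -0.8 kcal/mol: taken as the trifluoromethoxy member's barrier less the methoxy member's, the gap is +1.3 kcal/mol before the change and after, the same to the tenth.

For the 424 pairs counted in this class, which 368 reactions make up, by size, the median move is 1.0 kcal/mol for a barrier and 0.3 kcal/mol for a gap, and eight gaps of ten move by 0.5 kcal/mol or less; among the 82 pairs with a called gap in the gas phase the order is the same in the conductor-like model of acetonitrile for 59, the other way round for none and too close to call for 23; this pair is among those counted.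

Where a further pair of the class comes in, the gap in the conductor-like model of acetonitrile is estimated as the gap in the gas phase, plus or minus 0.5 kcal/mol in eight cases of ten; a barrier by itself moves by 1.0 kcal/mol in the median, at least twice as far as a gap (0.3 kcal/mol); what is counted is what the change of medium does to a pair's gap, not the error of the continuum model.

With 0.0 kcal/mol, the move of this pair's gap lies within the allowance of 0.5 kcal/mol; and the order stands: the lower barrier is the methoxy member's in the gas phase and in the conductor-like model of acetonitrile.

How often such an estimate holds was counted on some computed cases of the class; for further cases it may hold less often.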